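Let us start with what the forecaster had on the board: the structures, the list of bonds that change, the level and the medium. It had no length, no bond order and no energy from the calculation. Here is the reaction as drawn: `C[CH2:9][CH:5](N)[NH:1]N>>N/[N:1]=[CH:5]/N.C[CH3:9]`.

We read the left side first. C5 carries an amino group, N1 and the methylene carbon C9 of an ethyl group. N1 carries a second amino group and H1. On the right stand two molecules: ethane, and a fragment with C5 doubly bonded to N1 and an amino group on each of those atoms. C5-C9 breaks, N1-H1 breaks, C9-H1 forms and C5-N1 rises to a double bond. The reacting atoms H1, N1, C5 and C9 form a ring of four atoms at the transition state.

The forecaster reasoned that H1 would have to bridge N1 and C9 across this tight ring. It expected a bent angle at the hydrogen and poor overlap, and it judged such a transfer to be costly. Against that, the forecaster argued that the amino groups should help. The nitrogen lone pairs should conjugate with the developing double bond, and the substituents on C5 should weaken C5-C9. Ethane was thought to be a very stable fragment to release. The forecaster reasoned that these effects should soften the climb while the four-centre geometry would keep its cost in place; from that balance it guessed a figure for the barrier. For the transition state the forecaster pictured H1 roughly midway in flight. It guessed a stretched N1-H1 and a C9-H1 that would still be long. The forecaster concluded that the saddle point should lie near the middle of the path, since bond making and bond breaking should both be well along.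

Now we turn to the calculation, and we start with the hydrogen. The optimised structures have an N1-H1 distance of 1.02 Å at the reactant end of the path and an N1-H1 distance of 1.23 Å at the transition state. The forecast of 1.30 Å for N1-H1 came out 0.07 Å too long, which counts as a hit. On the carbon side we find a C9-H1 distance of 1.59 Å and a C9-H1 distance of 1.10 Å at the product end of the path. The blind forecast of 1.45 Å for C9-H1 at the transition state came out 0.14 Å too short. For C5-C9 the structures give a C5-C9 distance of 1.54 Å at the reactant end of the path and a C5-C9 distance of 2.38 Å at the transition state.

The motion across the saddle point comes with a single imaginary frequency of 2342i cm-1. C9-H1 makes up 57% of the stretching of the three forming and breaking bonds in the imaginary mode, and N1-H1 makes up 43% of the stretching of the three forming and breaking bonds in the imaginary mode. C5-C9 makes up 0% of the stretching of the three forming and breaking bonds in the imaginary mode.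

For the next question, by bond order is meant the Wiberg bond order in the IAO basis, by charge the IAO charge, at B3LYP-D3(BJ)/def2-SVP. The computed saddle point has an N1-H1 bond order of 0.47 at the transition state, a C9-H1 bond order of 0.26 and a C5-C9 bond order of 0.23. Beside these we write a C5-N1 bond order of 1.16. Turning to the ring atoms, C9 has -0.25 e on C9 at the reactant end of the path and -0.57 e on C9 at the transition state. For C5 the pair is 0.13 e on C5 at the reactant end of the path and 0.26 e on C5 at the transition state.

Where does that place the saddle point on the path? C9-H1 stands at 27% of its change in bond order, N1-H1 stands at 49% of its change in bond order and C5-C9 stands at 76% of its change in bond order. C5-C9 is further along than C9-H1 at the transition state, and C5-C9 is further along than N1-H1 at the transition state. On average the three forming and breaking bonds stand at 51% of their change in bond order at the transition state. The blind forecast that the transition state would be central holds: the saddle point is central. Along the path the bonds change in one stage.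

That leaves the energies on the board. For these, barriers are counted from the minimum at the reactant end of the path; unless something else is named they are given in electronic energy, in the gas phase, at M06-2X/def2-TZVP//B3LYP-D3(BJ)/def2-SVP. Over the whole step the calculation arrives at a reaction energy in electronic energy between the minima at the two ends of the path at M06-2X/def2-TZVP//B3LYP-D3(BJ)/def2-SVP in the gas phase that comes to 2.2 kcal/mol. How high is the climb? Keeping the structures of the saddle point and of the minima on both sides as B3LYP-D3(BJ)/def2-SVP gave them, the barrier in electronic energy above the minimum at the reactant end of the path in the gas phase is 85.7 kcal/mol at B3LYP-D3(BJ)/def2-SVP, 91.2 kcal/mol at ωB97M-V/def2-TZVP and 91.9 kcal/mol at M06-2X/def2-TZVP. The blind forecast of 58.0 kcal/mol for the barrier in electronic energy above the minimum at the reactant end of the path at M06-2X/def2-TZVP//B3LYP-D3(BJ)/def2-SVP in the gas phase came out 33.9 kcal/mol too low.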